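`COC(=O)[C:8]1=[C:4](C)[CH2:7][C:6](=O)[O:1][CH2:5]1`

C7-C6 and C5-O1 are the bonds at stake in `COC(=O)[C:8]1=[C:4](C)[CH2:7][C:6](=O)[O:1][CH2:5]1>>COC(=O)[C:8]([C:4](C)=[CH2:7])=[CH2:5].O=[C:6]=[O:1]`: which of them break, and what is made in their place?

The step drawn here, read from left to right, is a retro-hetero-Diels-Alder loss of carbon dioxide from a 3,6-dihydro-2-pyranone to a diene.

What is the reactant? `COC(=O)[C:8]1=[C:4](C)[CH2:7][C:6](=O)[O:1][CH2:5]1` is a six-membered ring of one oxygen and five carbons. The ring runs O1, C6, C7, C4, C8, C5 and back to O1, with a double bond between C8 and C4. C6 is a carbonyl carbon and bears a carbonyl oxygen outside the ring, while C7 and C5 are methylene carbons.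

What sits on the ring? C4 carries a methyl group. C8 carries a methyl ester group.

Which bonds go? C7-C6 breaks and C5-O1 breaks, and the ring opens into two molecules. No new bond joins atoms that were apart.

What is new on the product side? C7-C4 rises to a double bond. C8-C5 rises to a double bond. C4-C8 drops to a single bond. O1-C6 rises to a double bond.

What are the products? `[CH2:7]=[C:4](C)[C:8](=[CH2:5])C(=O)OC` is the diene, with C7 and C5 as its two methylene ends, joined through C4 and C8. `O=[C:6]=[O:1]` is carbon dioxide, built from C6, O1 and the carbonyl oxygen.

The geometries come from B3LYP-D3(BJ)/def2-SVP and stay the same at both levels; a reaction energy is the difference between the separate, relaxed molecules of the two sides; the energies are electronic, in the gas phase.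

From B3LYP-D3(BJ)/def2-SVP to B3LYP-D3(BJ)/def2-TZVP this step's reaction energy goes from 7.5 kcal/mol to 0.9 kcal/mol, a shift of -6.6 kcal/mol.

Among the 492 steps counted for this class, the same change of level shifts the reaction energy by -6.4 kcal/mol in the median, by -7.1 kcal/mol to -5.9 kcal/mol in eight of ten; among those counted, this step lies inside that span.

For a further step in this class, the estimate of the reaction energy at B3LYP-D3(BJ)/def2-TZVP is the value at B3LYP-D3(BJ)/def2-SVP less 6.4 kcal/mol, usually to within 0.7 kcal/mol, that span's farthest reach from its median; what the margin covers is the shift's spread among the counted steps, not the error of either level.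

On this step: 7.5 kcal/mol less 6.4 kcal/mol gives 1.1 kcal/mol; the value computed at B3LYP-D3(BJ)/def2-TZVP is 0.9 kcal/mol; 0.2 kcal/mol apart, inside the margin.

How often such an estimate holds was counted on some computed cases of the class; for further cases it may hold less often.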